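Faced with `CC(C)C/[C:2](=[N:1]\C)[O:4][C:6](C)=O>>CC(C)C[C:2]([N:1](C)[C:6](C)=O)=[O:4]`, the forecaster thought of an acetyl group migrating from O4 to N1 within one molecule. The step drawn here, read from left to right, is a Mumm rearrangement.

The drawn structures deserve a careful reading. In the reactant, the isobutyl chain and O4 both stand on C2, and C2 carries a double bond to N1. N1 bears a methyl group. O4 links C2 to C6, the carbonyl carbon of the acetyl group. In the product, the same chain stands on C2, which now carries a double bond to O4, and N1 holds the methyl group, C2 and C6. At C6, N1-C6 forms and O4-C6 breaks. At C2, C2-N1 drops to a single bond and C2-O4 rises to a double bond.

What can be inferred from the drawing alone? The forecaster pictured a cyclic transition state made of N1, C2, O4 and C6. C6 would bridge the nitrogen and the oxygen in that arrangement. The forecaster reasoned that so tight a cycle would cost energy. It reasoned as well that the nitrogen lone pair would have to reach C6 along a poor line of attack. The forecaster concluded that both features would raise the barrier. The forecaster expected the product to lie below the reactant, and it reasoned that this should pull the transition state toward the reactant side. The forecaster argued that a tight shift of this kind would force the two bonds to comparable lengths, and it judged the transition state central. The forecaster expected N1-C6 to be the longer of the two bonds at that point. It reasoned that C6 would be attached weakly to the incoming nitrogen and still partly held by the departing oxygen. Both distances should lie beyond their bonded values, and they should stay short enough to keep the cycle intact.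

What does the calculation say about the energy of this step? As a convention for all that comes next, barriers are counted from the reactant at its lowest located minimum; unless something else is named they are given in free energy (harmonic, 1 atm), in the gas phase, at ωB97M-V/def2-TZVP//B3LYP-D3(BJ)/def2-SVP. The step as drawn comes with a reaction energy of -14.4 kcal/mol in free energy (harmonic, 1 atm) between the separate, relaxed molecules of the two sides at ωB97M-V/def2-TZVP//B3LYP-D3(BJ)/def2-SVP in the gas phase. How high is the climb that stands in its way? The calculation gives a barrier in free energy (harmonic, 1 atm) above the reactant at its lowest located minimum at ωB97M-V/def2-TZVP//B3LYP-D3(BJ)/def2-SVP in the gas phase that comes to 19.1 kcal/mol. The blind forecast of 29.0 kcal/mol for the barrier in free energy (harmonic, 1 atm) above the reactant at its lowest located minimum at ωB97M-V/def2-TZVP//B3LYP-D3(BJ)/def2-SVP in the gas phase lies 9.9 kcal/mol over the calculated value.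

What distances does the saddle point have at C6? The path for the forming bond reaches an N1-C6 distance of 1.43 Å at the product end of the path, and the optimised saddle point holds an N1-C6 distance of 1.89 Å at the transition state. The forecast of 1.90 Å for N1-C6 is 0.01 Å longer than the calculated value and counts as a hit. On the other side of C6, the path has an O4-C6 distance of 1.39 Å at the reactant end of the path, and the saddle point has an O4-C6 distance of 1.74 Å at the transition state. The forecast of 1.85 Å for O4-C6 is 0.11 Å longer than the calculated value and counts as a hit.

Next come the bonds and atoms themselves, and bond orders are Wiberg bond orders in the IAO basis and charges are IAO charges, at B3LYP-D3(BJ)/def2-SVP. At C6 the saddle point shows an N1-C6 bond order of 0.43 at the transition state and an O4-C6 bond order of 0.50. Around C2 the same structure has a C2-O4 bond order of 1.27 and a C2-N1 bond order of 1.56. The charges are best read atom by atom, each beside its value in the reactant. The nitrogen carries -0.33 e on N1 at the reactant end of the path and -0.28 e on N1 at the transition state. The oxygen carries -0.34 e on O4 at the reactant end of the path and -0.44 e on O4 at the transition state. The acetyl carbon carries 0.53 e on C6 at the reactant end of the path and 0.51 e on C6 at the transition state.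

How far have the two bonds at C6 come by the saddle point? N1-C6 stands at 40% of its change in bond order, and O4-C6 stands at 50% of its change in bond order. The two forming and breaking bonds have made 45% of their change in bond order on average. For the place of the transition state on the path, the blind forecast that the transition state would be central holds: this is a central transition state.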